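The question: for the reaction `C[CH:6]([CH:8]=O)[CH:5](N)[CH:9](C)C>>C/[CH:6]=[CH:5]\N.C[CH:9](C)[CH:8]=O`, how high is the barrier, how long are the changing bonds at the transition state, and where does that transition state lie on the path?

The forecaster could see the structures, the bonds that change, the level and the medium; it could see no number of the calculation. In the reactant, C5 carries the amino group and is bonded to C9, the central carbon of an isopropyl group. C6 is bonded to C5 and carries a methyl group and the formyl carbon C8. C9-C8 forms, C5-C9 breaks, C6-C8 breaks, and C5-C6 rises to a double bond. So the isopropyl carbon passes from C5 to C8, and the formyl carbon leaves C6. The products are the aldehyde `C[CH:9](C)[CH:8]=O` and the alkene bearing the amino group, `C/[CH:6]=[CH:5]\N`. The reacting atoms C5, C6, C8 and C9 form a ring of four atoms at the transition state.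

The forecaster reasoned that the step would amount to a thermally forbidden shift of an alkyl group coupled to an elimination. The forecaster expected a stretched four-membered ring with poor overlap at the transition state. The forecaster reasoned that the amino group would donate into C5 as C5-C9 loosened. The forecaster expected the carbonyl oxygen to accept electrons as C8 received its new bond. The forecaster judged that these effects would lower the barrier somewhat against a bare hydrocarbon. The forecaster concluded that the ring geometry would still outweigh them and should set the height of the barrier. The forecaster reasoned that the changing carbon-carbon bonds should be roughly half made and half broken at the transition state. C6-C8 should be stretched on that account. The forecaster expected the forming C9-C8 to be a little longer than C6-C8 because C9 would approach C8 as a secondary carbon. The forecaster reasoned that the exchanged bonds were of similar type and that the reaction would not be strongly exergonic. The forecaster concluded that the transition state should be central, midway between reactant and products.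

Now to the calculation. The level is ωB97M-V/def2-TZVP//B3LYP-D3(BJ)/def2-SVP in the gas phase and the energies are given in electronic energy, unless something else is named; a barrier is counted from the minimum at the reactant end of the path. For the height of the climb, the calculation gives a barrier in electronic energy above the minimum at the reactant end of the path at ωB97M-V/def2-TZVP//B3LYP-D3(BJ)/def2-SVP in the gas phase that comes to 73.9 kcal/mol. The blind forecast of 65.0 kcal/mol for the barrier in electronic energy above the minimum at the reactant end of the path at ωB97M-V/def2-TZVP//B3LYP-D3(BJ)/def2-SVP in the gas phase came out 8.9 kcal/mol too low. The overall balance of the step is a reaction energy in electronic energy between the minima at the two ends of the path at ωB97M-V/def2-TZVP//B3LYP-D3(BJ)/def2-SVP in the gas phase that comes to 14.0 kcal/mol.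

The geometry comes next. On the bond between the isopropyl carbon and the formyl carbon, the calculation has C9-C8 measuring 1.52 Å at the product end of the path and C9-C8 measuring 2.02 Å at the transition state. The forecast of 2.20 Å for C9-C8 came out 0.18 Å too long. Along the bond from C6 to the formyl carbon, the optimised structures have C6-C8 measuring 1.52 Å at the reactant end of the path and C6-C8 measuring 1.59 Å at the transition state. The forecast of 2.10 Å for C6-C8 came out 0.51 Å too long. The bond from C5 to the isopropyl carbon shows C5-C9 measuring 1.56 Å at the reactant end of the path and C5-C9 measuring 2.57 Å at the transition state.

The motion across the saddle point is the following matter, and the transition state has a single imaginary frequency of 511i cm-1. C9-C8 makes up 75% of the stretching of the three forming and breaking bonds in the imaginary mode, and C5-C9 makes up 14% of the stretching of the three forming and breaking bonds in the imaginary mode. C6-C8 makes up 10% of the stretching of the three forming and breaking bonds in the imaginary mode.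

What remains is how far each bond has come. By bond order is meant the Wiberg bond order in the IAO basis, by charge the IAO charge, at B3LYP-D3(BJ)/def2-SVP. The structure at the saddle point carries a C9-C8 bond order of 0.51 at the transition state, a C5-C9 bond order of 0.18 and a C6-C8 bond order of 0.82. The bond between C5 and C6 stands with a C5-C6 bond order of 1.08. The step as a whole has a synchronicity of 0.67 at the transition state. For the sequence, along the path C6-C8 lags behind C9-C8, and along the path C5-C9 changes before C6-C8. The path runs in one stage. C9-C8 has covered 52% of the way to its product bond order at the transition state, and C5-C9 has covered 81% of the way to its product bond order. C6-C8 has covered 17% of the way to its product bond order. Against the forecaster's guess of roughly half-broken bonds, C5-C9 has come further and C6-C8 less far. On average the three forming and breaking bonds stand at 50% of their change in bond order. On the position of the transition state along the path, the blind forecast that the transition state would be central holds: the transition state is central.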